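What is the barrier of the step `COC[CH2:4][C:8][O:3]C>>COC/[CH:4]=[CH:8]/[O:3]C`, and which numbers can that one word stand for?

As drawn, C8 has two neighbours, C4 and O3, and O3 belongs to a methoxy group bonded to C8. C4, the adjacent carbon, bears H4, a second hydrogen and a methoxymethyl group. The step drawn here, read from left to right, is a 1,2-shift of hydrogen in a singlet carbene. Reading the two sides against each other, the H4-C4 bond breaks, the H4-C8 bond forms, and C4-C8 rises to a double bond. The product, `CO/C=C/COC`, has a methoxy group on one end of that double bond and a methoxymethyl group on the other.

Three questions are open. How high is the climb to the saddle point? From which starting point is it counted? How far does the number move when the level of theory or the medium changes?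

Unless something else is named, an energy here is an electronic energy at ωB97M-V/def2-TZVP on geometries from B3LYP-D3(BJ)/def2-SVP in the gas phase, and a barrier is counted from the reactant at its lowest located minimum. On that footing the calculation gives a 22.7 kcal/mol barrier in electronic energy above the reactant at its lowest located minimum at ωB97M-V/def2-TZVP//B3LYP-D3(BJ)/def2-SVP in the gas phase.

Now the starting point. The path through this saddle point ends on a minimum of its own on the reactant side, and the count can begin there too. That zero yields a 21.3 kcal/mol barrier in electronic energy above the minimum at the reactant end of the path at ωB97M-V/def2-TZVP//B3LYP-D3(BJ)/def2-SVP in the gas phase.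

Next comes the level of theory. With the saddle point and the minima on both sides kept as optimised at B3LYP-D3(BJ)/def2-SVP, the barrier in electronic energy above the reactant at its lowest located minimum in the gas phase comes to 22.3 kcal/mol at B3LYP-D3(BJ)/def2-SVP, 24.3 kcal/mol at B3LYP/6-31G(d), 21.9 kcal/mol at M06-2X/def2-TZVP, 22.9 kcal/mol at ωB97X-D/6-311+G(d,p) and 22.7 kcal/mol at ωB97M-V/def2-TZVP. Each level can then be set against the level of the geometries. In electronic energy in the gas phase, the change from B3LYP-D3(BJ)/def2-SVP to B3LYP/6-31G(d)//B3LYP-D3(BJ)/def2-SVP raises the barrier, counted from the reactant at its lowest located minimum, by 2.0 kcal/mol. In a second comparison, in electronic energy in the gas phase, the change from B3LYP-D3(BJ)/def2-SVP to M06-2X/def2-TZVP//B3LYP-D3(BJ)/def2-SVP moves the barrier, counted from the reactant at its lowest located minimum, by 0.4 kcal/mol, which counts as about the same. In a third, in electronic energy in the gas phase, the change from B3LYP-D3(BJ)/def2-SVP to ωB97X-D/6-311+G(d,p)//B3LYP-D3(BJ)/def2-SVP moves the barrier, counted from the reactant at its lowest located minimum, by 0.6 kcal/mol, which counts as about the same.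

Last comes the medium, with two continuum models for each of two solvents. Going from the gas phase to a conductor-like polarizable continuum model of acetonitrile at B3LYP-D3(BJ)/def2-SVP, in electronic energy, moves the barrier, counted from the reactant at its lowest located minimum, by 0.1 kcal/mol, which counts as about the same. With the second model of that solvent, going from the gas phase to the SMD (solvation model based on density) continuum model of acetonitrile at B3LYP-D3(BJ)/def2-SVP, in electronic energy, moves the barrier, counted from the reactant at its lowest located minimum, by 0.4 kcal/mol, which counts as about the same. For the other solvent, going from the gas phase to a conductor-like polarizable continuum model of toluene at B3LYP-D3(BJ)/def2-SVP, in electronic energy, moves the barrier, counted from the reactant at its lowest located minimum, by 0.1 kcal/mol, which counts as about the same. With its second model, going from the gas phase to the SMD (solvation model based on density) continuum model of toluene at B3LYP-D3(BJ)/def2-SVP, in electronic energy, moves the barrier, counted from the reactant at its lowest located minimum, by 0.4 kcal/mol, which counts as about the same.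

The step shows a reaction energy of -51.1 kcal/mol in electronic energy between the minima at the two ends of the path at B3LYP-D3(BJ)/def2-SVP in the gas phase. It also shows a reaction energy of -48.2 kcal/mol in electronic energy between the minima at the two ends of the path at ωB97M-V/def2-TZVP//B3LYP-D3(BJ)/def2-SVP in the gas phase.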